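Student: When somebody quotes "the barrier" of this cycloaddition, which number do they mean?

Tutor: Let us look at the two molecules before any number. In the diene `Br/[CH:8]=[CH:1]/[CH:3]=[CH2:6]` a bromine atom sits on the end carbon C8, while the other end, C6, is a plain methylene end. In the partner `O=C1OC(=O)[CH:5]=[CH:9]1` each of C5 and C9 is bonded to a carbonyl carbon of a five-membered anhydride ring. Two bonds form: C6-C9 forms and C8-C5 forms. C3-C1 rises to a double bond. C6-C3 drops to a single bond, and C1-C8 drops to a single bond. C9-C5 drops to a single bond too. The reacting atoms form a ring of six atoms at the saddle point, and the path treated is the exo one.

From the structures alone, the forecaster reasoned that the two carbonyl groups should make the anhydride a willing acceptor and keep the climb moderate. It thought that bromine on the diene end would donate weakly and would add something to the climb. For the reaction energy, the forecaster expected a strong release from turning two pi bonds into two sigma bonds, which it thought would be offset in part by the fused product.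

Now a convention is needed: energies are given in electronic energy at ωB97M-V/def2-TZVP//B3LYP-D3(BJ)/def2-SVP in the gas phase, unless something else is named, and a barrier is counted from the separated molecules. In that convention the saddle point has a barrier in electronic energy above the separated molecules at ωB97M-V/def2-TZVP//B3LYP-D3(BJ)/def2-SVP in the gas phase that comes to 16.4 kcal/mol. On the height of the climb, the blind forecast of 18.0 kcal/mol for the barrier in electronic energy above the separated molecules at ωB97M-V/def2-TZVP//B3LYP-D3(BJ)/def2-SVP in the gas phase was 1.6 kcal/mol too high, which counts as a hit. The product side shows a reaction energy of -48.2 kcal/mol in electronic energy between the separate, relaxed molecules of the two sides at ωB97M-V/def2-TZVP//B3LYP-D3(BJ)/def2-SVP in the gas phase. The blind forecast of -35.0 kcal/mol for the reaction energy in electronic energy between the separate, relaxed molecules of the two sides at ωB97M-V/def2-TZVP//B3LYP-D3(BJ)/def2-SVP in the gas phase was 13.2 kcal/mol too high.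

The same saddle point can be quoted in other kinds of energy. With the vibrations' lowest levels counted in, going from electronic energy to electronic energy with zero-point energy at B3LYP-D3(BJ)/def2-SVP in the gas phase raises the barrier, counted from the separated molecules, by 1.7 kcal/mol. The enthalpy of activation is the difference in heat content between the saddle point and the starting molecules, thermal terms included. For it, going from electronic energy to enthalpy at B3LYP-D3(BJ)/def2-SVP in the gas phase moves the barrier, counted from the separated molecules, by 0.9 kcal/mol, which counts as about the same. The next kind is free energy, where going from electronic energy to free energy (harmonic, 1 atm) at B3LYP-D3(BJ)/def2-SVP in the gas phase raises the barrier, counted from the separated molecules, by 14.6 kcal/mol. Treating the low modes differently leads to a barrier in free energy (low modes after Grimme, 1 atm) above the separated molecules at ωB97M-V/def2-TZVP//B3LYP-D3(BJ)/def2-SVP in the gas phase that comes to 31.7 kcal/mol. Changing the standard state of the harmonic value yields a barrier in free energy (harmonic, 1 M) above the separated molecules at ωB97M-V/def2-TZVP//B3LYP-D3(BJ)/def2-SVP in the gas phase that comes to 29.2 kcal/mol.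

Last comes the choice of method, with nothing about the structures touched: on the geometries optimised at B3LYP-D3(BJ)/def2-SVP, the saddle point's and those of the minima on both sides, the barrier in electronic energy above the separated molecules in the gas phase comes to 9.3 kcal/mol at B3LYP-D3(BJ)/def2-SVP, 13.1 kcal/mol at B3LYP-D3(BJ)/def2-TZVP, 15.6 kcal/mol at M06-2X/def2-TZVP, 7.6 kcal/mol at PBE0-D3(BJ)/def2-SVP and 16.4 kcal/mol at ωB97M-V/def2-TZVP.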